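Which bonds have to be made and broken in `C[C:7]1=[C:1](C)[C@H:4](OC(F)(F)F)[C:9]1=O>>C[C:7](/[C:1](C)=[CH:4]\OC(F)(F)F)=[C:9]=O`? One bond breaks, C9-C4, and no two atoms that stand unbonded in the reactant are joined in the product.

The step drawn here, read from left to right, is an electrocyclic ring opening of a cyclobutenone to a vinylketene.

What is the molecule on the left? Its skeleton is a four-membered ring of carbon atoms with a ketone in it. C7 and C1 are joined by a double bond, and each of them carries a methyl group. C4 is the one stereocentre and carries a hydrogen and a trifluoromethoxy group. C9 is the carbonyl carbon, bonded to C7 and C4.

What becomes of the other ring bonds? C9-C7 rises to a double bond. C1-C4 rises to a double bond. C7-C1 drops to a single bond.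

What is the molecule on the right? It is an open chain with no ring. C9 is the central carbon of the ketene unit and has two double bonds, one to C7 and one to its oxygen. C4 is a doubly bonded carbon bearing the trifluoromethoxy group and is no stereocentre.

Only the level of the energy changes: the geometries are those of B3LYP-D3(BJ)/def2-SVP; all energies are electronic energies in the gas phase; by reaction energy is meant the difference between the reactant and the product, each at its lowest located minimum.

This step's reaction energy is 3.2 kcal/mol at B3LYP-D3(BJ)/def2-SVP and 5.9 kcal/mol at ωB97M-V/def2-TZVP; that is a shift of +2.7 kcal/mol.

In this class, with 919 steps counted, the shift has its median at +2.6 kcal/mol; +1.2 kcal/mol to +4.1 kcal/mol holds eight of ten; among those counted, this step lies inside that span.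

As to a further step of the class, add 2.6 kcal/mol to its reaction energy at B3LYP-D3(BJ)/def2-SVP to estimate the one at ωB97M-V/def2-TZVP, allowing 1.5 kcal/mol, as far as that span reaches from the median; it is the shift's spread that the margin measures: how near either level comes to the true value is another matter.

This step by the rule: 3.2 kcal/mol plus 2.6 kcal/mol comes to 5.8 kcal/mol, against 5.9 kcal/mol at ωB97M-V/def2-TZVP, a gap of 0.1 kcal/mol, inside the margin.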